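I start with the drawing: `N#CC/[CH:5]=[S+:2]/[O-:1].CC(C)(C)[C:9]#[CH:4]>>CC(C)(C)[C:9]1=[CH:4][C@H:5](CC#N)[S:2][O:1]1`. C5 carries one hydrogen and a methylene group, and that methylene leads on to the cyano group. C5 is doubly bonded to S2. S2 bears O1, with a positive charge drawn on S2 and a negative charge on O1. In the alkyne, C4 carries one hydrogen and C9 carries a tert-butyl group. C4 and C9 share a triple bond.

The step drawn here, read from left to right, is a 1,3-dipolar cycloaddition of a sulfine (a thiocarbonyl oxide) to an alkyne.

I read the changes off the two sides. C5-C4 forms. O1-C9 forms. C5-S2 drops to a single bond. C4-C9 drops to a double bond. In the product `CC(C)(C)[C:9]1=[CH:4][C@H:5](CC#N)[S:2][O:1]1` I count five ring atoms: C9, C4, C5, S2 and O1. The tert-butyl group now stands on C9, next to O1, and the methylene group stands on C5, next to S2. At the saddle point the reacting atoms form a ring of five atoms.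

Now the energies. The saddle point and the minima on both sides were optimised at B3LYP-D3(BJ)/def2-SVP, in gas phase. Every other level I use here is a single point on those geometries. How high is the barrier at the geometry's own level? What does each other level give for the barrier and for the reaction energy? How large is each shift?

Barriers are counted from the separated molecules; unless something else is named they are given in electronic energy, in the gas phase, at B3LYP-D3(BJ)/def2-SVP. I begin with the geometry's own level, where the step has a barrier of 6.9 kcal/mol in electronic energy above the separated molecules at B3LYP-D3(BJ)/def2-SVP in the gas phase. For the whole step the calculation arrives at a reaction energy of -71.4 kcal/mol in electronic energy between the separate, relaxed molecules of the two sides at B3LYP-D3(BJ)/def2-SVP in the gas phase.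

What does the next level give? On those same geometries I find a barrier of 14.4 kcal/mol in electronic energy above the separated molecules at B3LYP/6-31G(d)//B3LYP-D3(BJ)/def2-SVP in the gas phase. The two sides of the step stand apart by a reaction energy of -61.1 kcal/mol in electronic energy between the separate, relaxed molecules of the two sides at B3LYP/6-31G(d)//B3LYP-D3(BJ)/def2-SVP in the gas phase. I note the shift. Set against B3LYP-D3(BJ)/def2-SVP, B3LYP/6-31G(d)//B3LYP-D3(BJ)/def2-SVP raises the barrier, counted from the separated molecules, by 7.5 kcal/mol, both in electronic energy in the gas phase.

I turn to the next functional, with two basis sets. Here I find a barrier of 12.6 kcal/mol in electronic energy above the separated molecules at M06-2X/6-311+G(d,p)//B3LYP-D3(BJ)/def2-SVP in the gas phase. The step as a whole comes with a reaction energy of -68.9 kcal/mol in electronic energy between the separate, relaxed molecules of the two sides at M06-2X/6-311+G(d,p)//B3LYP-D3(BJ)/def2-SVP in the gas phase. Set against B3LYP-D3(BJ)/def2-SVP, M06-2X/6-311+G(d,p)//B3LYP-D3(BJ)/def2-SVP raises the barrier, counted from the separated molecules, by 5.6 kcal/mol, both in electronic energy in the gas phase.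

Last comes a barrier of 17.9 kcal/mol in electronic energy above the separated molecules at M06-2X/def2-TZVP//B3LYP-D3(BJ)/def2-SVP in the gas phase. For the two sides I write down a reaction energy of -58.1 kcal/mol in electronic energy between the separate, relaxed molecules of the two sides at M06-2X/def2-TZVP//B3LYP-D3(BJ)/def2-SVP in the gas phase. Set against B3LYP-D3(BJ)/def2-SVP, M06-2X/def2-TZVP//B3LYP-D3(BJ)/def2-SVP raises the barrier, counted from the separated molecules, by 11.0 kcal/mol, both in electronic energy in the gas phase.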